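`[CH:2]#[N+:6][NH-:7].c1coc([C:8]#[CH:1])n1>>c1coc(-[c:8]2[nH:7][n:6][cH:2][cH:1]2)n1`

`[CH:2]#[N+:6][NH-:7].Fc1c(F)c(F)c([C:8]#[CH:1])c(F)c1F>>Fc1c(F)c(F)c(-[c:8]2[nH:7][n:6][cH:2][cH:1]2)c(F)c1F`

Read from left to right, both reactions drawn here are of one class: each is a 1,3-dipolar cycloaddition of a nitrile imine to an alkyne.

The oxazol-2-yl member and the pentafluorophenyl member differ in one group, the one on C8 of the alkyne. In the oxazol-2-yl member that group is a five-membered ring holding one oxygen and one nitrogen, joined to C8 through the ring carbon that stands between those two heteroatoms. In the pentafluorophenyl member it is a six-membered carbon ring with a fluorine on each of the five ring carbons that do not bear the alkyne. The other partner is the same molecule in both: the nitrile imine, a chain of three atoms, C2, N6 and N7, with a hydrogen on C2, a hydrogen on N7, a formal positive charge on N6 and a formal negative charge on N7. C2 and N6 are joined by a triple bond. The alkyne has its triple bond between C1 and C8, and C1 carries a hydrogen. Two bonds form, C2-C1 and N7-C8, and no bond breaks as drawn. The changed group stands on an atom that gains a bond, C8. Each product is a pyrazole, a five-membered ring of C8, N7, N6, C2 and C1, with the hydrogen still on N7 and the changed group on C8, next to N7.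

Each structure is the one optimised at B3LYP-D3(BJ)/def2-SVP, whatever the level of its energy; all barriers here are electronic energies in the gas phase; gaps of 1.0 kcal/mol or less are left uncalled; the zero of both barriers is the separated molecules.

For the oxazol-2-yl member the barrier at B3LYP-D3(BJ)/def2-SVP is 2.9 kcal/mol, for the pentafluorophenyl member it is 3.7 kcal/mol, a gap of 0.8 kcal/mol: too close to call.

At ωB97M-V/def2-TZVP, the oxazol-2-yl member has a barrier of 6.0 kcal/mol and the pentafluorophenyl member one of 7.4 kcal/mol; between the two lies a gap of 1.4 kcal/mol, the oxazol-2-yl member being the lower.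

With the change of level the oxazol-2-yl member's barrier moves by +3.1 kcal/mol and the pentafluorophenyl member's by +3.7 kcal/mol; taken as the pentafluorophenyl member's barrier less the oxazol-2-yl member's, the gap is +0.8 kcal/mol at B3LYP-D3(BJ)/def2-SVP and +1.4 kcal/mol at ωB97M-V/def2-TZVP, a move of 0.6 kcal/mol.

With 83 pairs of 97 reactions of this class counted, the median size of a barrier's move is 3.4 kcal/mol, that of a gap's move 0.2 kcal/mol; 0.8 kcal/mol or less is the move of eight gaps in ten; taken over the 36 pairs whose gap is called at B3LYP-D3(BJ)/def2-SVP: the same order at ωB97M-V/def2-TZVP in 30, the other order in none, too close to call in 6; the class's count takes in this pair too.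

If a further pair of this class is in question, the gap at ωB97M-V/def2-TZVP is estimated as the gap at B3LYP-D3(BJ)/def2-SVP, plus or minus 0.8 kcal/mol in eight cases of ten; a single barrier is another matter: its median move, 3.4 kcal/mol, is at least twice the gap's, 0.2 kcal/mol; the 0.8 kcal/mol comes from the spread of the gaps' moves and says nothing of the error of either level.

This pair's own move of the gap, 0.6 kcal/mol, lies within the 0.8 kcal/mol that covers eight cases of ten; and an order that cannot be called at B3LYP-D3(BJ)/def2-SVP is called at ωB97M-V/def2-TZVP: the lower barrier is the oxazol-2-yl member's.

How often such an estimate holds was counted on some computed cases of the class; for further cases it may hold less often.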